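How high is the barrier of the following step, and what does its transition state look like? The reaction reads `N([C:5]([O:8][C:9](C)(C)[CH3:3])=[O:6])(SN(C(NC(=O)c1c(F)cccc1F)=O)c1ccc(cc1)C(F)(F)F)c1ccc(cc1)C(F)(F)F>>[CH2:3]=[C:9](C)C.FC(F)(c1ccc(cc1)N([C:5](=[O:8])[OH:6])SN(c1ccc(cc1)C(F)(F)F)C(=O)NC(c1c(cccc1F)F)=O)F`. This is a loss of isobutene from a tert-butyl carbamate.

On the left, C9 carries two unlabelled methyl groups, the methyl carbon C3 and the oxygen O8. H3 is one of the hydrogens on C3. O8 joins C5, and C5 bears the carbonyl oxygen O6 and a nitrogen. That nitrogen holds an aryl ring with a trifluoromethyl group and a sulfur atom; the sulfur links to a second nitrogen, which holds a second such ring and a carbonyl group of a chain that ends in a difluorophenyl ring. All named atoms lie in the tert-butyl group and the carbonyl unit attached to it.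

Comparing the two sides, O6-H3 forms, while C9-O8 and C3-H3 break. C9-C3 turns into a double bond, which gives the alkene on the right. O8-C5 rises to a double bond and C5-O6 turns into a single bond, so the two oxygens swap roles: on the right O8 is the carbonyl oxygen and O6 is the hydroxyl oxygen bearing the former H3.

Three questions stand open. How long is C9-O8 in the transition structure? Where does H3 stand between C3 and O6? And what do the two bonds at C5 and the bond C9-C3 look like there?

In the reactant the optimised structure has C9-O8 of length 1.47 Å at the start of the path and C3-H3 measuring 1.09 Å at the reactant end of the path. The saddle point shows 1.46 Å for O6-H3 and 2.31 Å for C9-O8 and 1.22 Å for C3-H3. The hydroxyl group of the product has an O6-H3 length of 0.98 Å in the path's last minimum.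

GFN2-xTB gave the bond orders, of Wiberg's kind. The three bonds that form or break carry an O6-H3 bond order of 0.23 in the transition state, a C3-H3 bond order of 0.57 and a C9-O8 bond order of 0.13. Around C5 the calculation gives a C5-O6 bond order of 1.42 and an O8-C5 bond order of 1.50. Between C9 and C3 the bond carries a C9-C3 bond order of 1.37.

Gas-phase electronic energy is meant, measured from the reactant-side minimum. Both geometries and energies were computed with OrbMol v2, which is a neural network potential. The potential imitates ωB97M-V/def2-TZVPD. Each electronic energy carries a correction from a small network trained on similar steps at the potential's target DFT level. This step has a barrier that comes to 36.8 kcal/mol. For the overall change the computation gives an energy change of 9.3 kcal/mol between the minima at either end, where the products lie together as one complex. The barrier rests on a single initial conformer. Zero-point energy is not part of the electronic energies, while a hydrogen moves in this step.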